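What sits on the atoms that react? The step as drawn has to answer that: `COC(=O)[C:7](/[CH:8]=[N:6]/COC(C)=O)=[N+:4]=[N-:1]>>COC(=O)[c:7]1[cH:8][n:6](COC(C)=O)[n:1][n:4]1`. C7 bears the ester group and the diazo unit, which runs through N4 to the terminal nitrogen N1. C7 is also joined to C8, the imine carbon, which carries one hydrogen. N6 is the imine nitrogen, and it bears the acetoxymethyl group. The step drawn here, read from left to right, is a ring closure of an alpha-diazoimine to a 1,2,3-triazole. Which bond must appear? N6-N1 forms, and no drawn bond breaks. The product holds a five-membered ring of two carbons and three nitrogens.

How high should the climb be, from the structures alone? The forecaster pictured a conjugated chain that would simply fold shut. It reasoned that the ester would steady the open diazo form and raise the barrier. The forecaster argued that the acetoxymethyl group would make N6 a weaker nucleophile and nudge the barrier upward. How much energy should the closure release? The forecaster expected a clearly downhill step because a stabilised ring would replace a high-energy diazo function. It reasoned that the same ester would temper that gain.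

Before any number can be trusted, what exactly is being counted has to be fixed. What follows is electronic energy at ωB97M-V/def2-TZVP on geometries from B3LYP-D3(BJ)/def2-SVP in the gas phase wherever nothing else is named, with each barrier counted from the reactant at its lowest located minimum. For the climb to the saddle point, the calculation gives a barrier of 11.3 kcal/mol in electronic energy above the reactant at its lowest located minimum at ωB97M-V/def2-TZVP//B3LYP-D3(BJ)/def2-SVP in the gas phase. The blind forecast of 14.0 kcal/mol for the barrier in electronic energy above the reactant at its lowest located minimum at ωB97M-V/def2-TZVP//B3LYP-D3(BJ)/def2-SVP in the gas phase was 2.7 kcal/mol too high.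

Does that answer survive a change of method? Keeping the structures of the saddle point and of the minima on both sides as B3LYP-D3(BJ)/def2-SVP gave them, the barrier in electronic energy above the reactant at its lowest located minimum in the gas phase is 9.3 kcal/mol at B3LYP-D3(BJ)/def2-SVP, 8.4 kcal/mol at B3LYP-D3(BJ)/6-31G(d), 13.7 kcal/mol at M06-2X/6-311+G(d,p), 11.8 kcal/mol at ωB97X-D/def2-TZVP and 11.3 kcal/mol at ωB97M-V/def2-TZVP. A sceptic will want each comparison on its own, measured from the method that made the geometries. In electronic energy in the gas phase, the change from B3LYP-D3(BJ)/def2-SVP to B3LYP-D3(BJ)/6-31G(d)//B3LYP-D3(BJ)/def2-SVP moves the barrier, counted from the reactant at its lowest located minimum, by 0.9 kcal/mol, which counts as about the same. Next, in electronic energy in the gas phase, the change from B3LYP-D3(BJ)/def2-SVP to M06-2X/6-311+G(d,p)//B3LYP-D3(BJ)/def2-SVP raises the barrier, counted from the reactant at its lowest located minimum, by 4.4 kcal/mol. Then, in electronic energy in the gas phase, the change from B3LYP-D3(BJ)/def2-SVP to ωB97X-D/def2-TZVP//B3LYP-D3(BJ)/def2-SVP raises the barrier, counted from the reactant at its lowest located minimum, by 2.5 kcal/mol.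

Where does the step lead? The closure has a -17.1 kcal/mol reaction energy in electronic energy between the minima at the two ends of the path at ωB97M-V/def2-TZVP//B3LYP-D3(BJ)/def2-SVP in the gas phase. It also has a -12.7 kcal/mol reaction energy in electronic energy between the minima at the two ends of the path at B3LYP-D3(BJ)/def2-SVP in the gas phase. The calculation adds a -19.8 kcal/mol reaction energy in electronic energy between the separate, relaxed molecules of the two sides at ωB97M-V/def2-TZVP//B3LYP-D3(BJ)/def2-SVP in the gas phase. The blind forecast of -24.0 kcal/mol for the reaction energy in electronic energy between the separate, relaxed molecules of the two sides at ωB97M-V/def2-TZVP//B3LYP-D3(BJ)/def2-SVP in the gas phase was 4.2 kcal/mol too low.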